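A: Two bonds have to change outright in `C[C:3](=O)[O:4]/[C:5](C)=[CH:7]\[C:8](c1ccc(Br)cc1)=[O:1]>>C[C:3](=O)[O:1]/[C:8](c1ccc(Br)cc1)=[CH:7]\[C:5](C)=[O:4]`: O1-C3 forms and O4-C3 breaks.

B: What does C3 carry with it through that change?

A: C3 is the carbonyl carbon of the acetyl group, and its methyl group and its own doubly bonded oxygen stay on it from end to end. The acetyl group leaves O4 and ends on O1.

B: Where do O4 and O1 stand in the reactant?

A: O4 is the ester oxygen, joined to C3 and to C5. C5 bears a methyl group and is double-bonded to C7, which carries one hydrogen. C7 is single-bonded to C8, and C8 carries the bromophenyl ring and O1 as a carbonyl oxygen.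

B: So the chain O4, C5, C7, C8, O1 joins the two oxygens?

A: Yes, five atoms, three of them carbon. As drawn, O4 and C8 stand on one side of the C5-C7 double bond.

B: What has to happen along that chain?

A: Its bonds swap their orders. C8-C7 rises to a double bond and C7-C5 drops to a single bond. C5-O4 rises to a double bond and O1-C8 drops to a single bond.

B: What does that leave in the product?

A: In `C[C:5](=[O:4])/[CH:7]=[C:8](\[O:1][C:3](C)=O)c1ccc(Br)cc1` the two oxygens have traded roles. O4 is now a ketone oxygen on C5, beside its methyl group, and O1 is the ester oxygen between C8 and C3. O1 and C5 stand on one side of the C8-C7 double bond.

B: Does the ring take part?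

A: The ring stays on C8 with its bromine, and every bond that changes lies in the chain or at C3. C7 keeps its one hydrogen from end to end.

B: How high is the barrier to this transfer?

A: Energies are electronic, at B3LYP-D3(BJ)/def2-SVP; the barrier is counted from the minimum at the reactant end of the path; each number in a solvent rests on single points at the gas-phase geometries and is set against the gas phase; 0.5 kcal/mol or less counts as about the same. The calculation gives the transfer a barrier of 12.0 kcal/mol in the gas phase.

B: In acetonitrile the conductor-like model raises the barrier by 0.3 kcal/mol and SMD lowers it by 0.1 kcal/mol: both count as about the same as in the gas phase.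

A: In toluene the conductor-like model raises the barrier by 0.2 kcal/mol and SMD lowers it by 0.2 kcal/mol: both count as about the same as in the gas phase.

B: Between the two solvents in the conductor-like model the barrier differs by 0.1 kcal/mol, which counts as about the same.

A: Charges are IAO charges.

B: The labelled atoms as drawn are O1, C3, O4, C5, C7 and C8: at them O1-C3 forms, O4-C3 breaks, C8-C7 and C5-O4 rise to double bonds, and O1-C8 and C7-C5 drop to single bonds.

A: Signs aside, the labelled atoms bear 0.11 e more charge at the transition state than at the reactant end of the path. Take 100 steps computed alike whose labelled atoms bear over 0.10 e more charge, signs aside, at the transition state: acetonitrile in the conductor-like model lowers the barrier in 62 of them, leaves it about the same in 21 and raises it in 17; this step is among the 21 with about the same barrier; in SMD acetonitrile leaves this step's barrier about the same.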